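What does this step do to the atoms around the aldehyde group, and what can I read off the drawing on each side?

Take it from the groups, in `COc1cccc(/[C:7]([CH3:8])=[CH:1]/[CH:2]=[O:5])c1>>COc1cccc([C:7](=[CH2:8])/[CH:1]=[CH:2]\[OH:5])c1`. On the left, C8 is a methyl carbon bonded to C7, and C7 also carries the aryl ring, whose methoxy group stands meta to C7. At the other end of the chain, C2 carries one hydrogen and the carbonyl oxygen O5, and C1, between C7 and C2, carries one hydrogen as well. As drawn, from left to right, this step is a [1,5] sigmatropic shift of hydrogen from a methyl group, cis to the carbonyl group, to the oxygen of an enone or enal, giving a dienol.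

The molecule on the left is an enal with the alkene at C7-C1 and the carbonyl at C2-O5. The molecule on the right is the dienol, with a methylene end at C8 and a hydroxyl group at C2. H8 passes from C8 to O5: H8-C8 breaks and H8-O5 is the new bond. C8-C7 rises to a double bond, and C7-C1 drops to a single bond. C1-C2 rises to a double bond, and C2-O5 drops to a single bond. Across C1-C2 on the right, O5 and C7 stand cis.

One set of geometries, optimised at B3LYP-D3(BJ)/def2-SVP, serves both levels; electronic energies in the gas phase are used throughout; reaction energies are differences between the reactant and the product, each at its lowest located minimum. From M06-2X/def2-TZVP to ωB97M-V/def2-TZVP this step's reaction energy goes from 5.1 kcal/mol to 6.9 kcal/mol, a shift of +1.8 kcal/mol. Over 153 counted steps of this class, the shift has a median of +1.8 kcal/mol, eight of ten from +1.5 kcal/mol to +2.0 kcal/mol; among those counted, this step lies inside that span. For a further step of this class, its reaction energy at M06-2X/def2-TZVP plus 1.8 kcal/mol stands for the one at ωB97M-V/def2-TZVP; the margin is 0.3 kcal/mol, that span's farthest reach from its median; such a margin covers the move from one level to the other and says nothing of the error left at the second. On this step 5.1 kcal/mol plus 1.8 kcal/mol gives 6.9 kcal/mol, which is the value computed at ωB97M-V/def2-TZVP to the tenth.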